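A: The bonds to make and break can be read from `O=C[C@@H:8]1[CH2:9][C:7](c2ccccc2)=[N:4]1>>O=C/[CH:8]=[N:4]\[C:7](c1ccccc1)=[CH2:9]`: C9-C8 breaks, C9-C7 rises to a double bond, N4-C8 rises to a double bond, and C7-N4 drops to a single bond.
B: Does any bond form between atoms that start unbonded?
A: None does. C9-C8 is the only bond lost, and the other three change order.
B: What does the reactant look like?
A: It is a four-membered ring holding one nitrogen. N4 is bonded to C8 and C7, and C9 bridges C8 and C7. C8 carries the formyl group and a hydrogen, C7 carries the phenyl group, and C9 is a methylene.
B: And the other side?
A: An open chain runs from the formyl group through C8, N4 and C7 to C9, and C9 is now a methylene end. The phenyl group stays on C7.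
B: As drawn, from left to right, this step is a four-electron ring opening of a 1-azetine. Which bond do we follow along the path?
A: C9-C8, the one that is lost. Some conventions come in here: energies are given in electronic energy at B3LYP-D3(BJ)/def2-SVP in the gas phase, unless something else is named, and a barrier is counted from the minimum at the reactant end of the path. Also, bond orders are Wiberg bond orders in the IAO basis.
B: Where does C9-C8 stand on the climb?
A: At 2% of the stretch of the path in which the bonds change the electronic energy at B3LYP-D3(BJ)/def2-SVP in the gas phase is 7.8 kcal/mol above the minimum at the reactant end of the path, with C9-C8 at 1.62 Å (bond order 0.93).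
B: How high is the barrier?
A: The calculation finds a barrier in electronic energy above the minimum at the reactant end of the path at B3LYP-D3(BJ)/def2-SVP in the gas phase that comes to 31.4 kcal/mol. Beside it stands a barrier in electronic energy above the minimum at the reactant end of the path at ωB97M-V/def2-TZVP//B3LYP-D3(BJ)/def2-SVP in the gas phase that comes to 36.0 kcal/mol.
B: Where does the transition state lie?
A: The transition state lies at 46% of the stretch of the path in which the bonds change.
B: And how does it rate by the bond changes?
A: Judged by how far the bond changes have come, the transition state is central.
B: How far has C9-C8 come by then?
A: C9-C8 reaches half of its change at 46% of the stretch of the path in which the bonds change.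
B: Do the bonds change in one stretch or in stages?
A: Along the path the bonds change in one stage.
B: And C9-C8 at the close of the stretch?
A: Look again at C9-C8: at 98% of the stretch of the path in which the bonds change the electronic energy at B3LYP-D3(BJ)/def2-SVP in the gas phase is 11.2 kcal/mol above the minimum at the reactant end of the path, with C9-C8 at 2.68 Å (bond order 0.09). At 98% of that stretch the path is not yet at its end: the energy there lies 8.2 kcal/mol above the minimum at the product end of the path. Computed for the step is a 3.0 kcal/mol reaction energy in electronic energy between the minima at the two ends of the path at B3LYP-D3(BJ)/def2-SVP in the gas phase.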